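What strikes the eye on meeting `C1C[N+:8]([O-:7])=[CH:9]C1.CC(C)OC[C:1]#[CH:4]>>CC(C)OC[C:1]1=[CH:4][C@@H:9]2CCC[N:8]2[O:7]1`? The forecaster pictured the nitrogen-oxygen-carbon unit of one molecule adding across the carbon-carbon triple bond of the other. The step drawn here, read from left to right, is a 1,3-dipolar cycloaddition of a nitrone to an alkyne. Partner A is `[O-:7][N+:8]1=[CH:9]CCC1`, which bears O7, N8 and C9, and partner B is `[CH:4]#[C:1]COC(C)C`, which bears C1 and C4.

What do the structures themselves settle? In partner A, N8 stands in a five-membered ring, carries O7 and is doubly bonded to C9. In partner B, C1 carries the isopropoxymethyl chain and C4 carries only hydrogen. On the product side C9-C4 and O7-C1 are new bonds, C9-N8 drops to a single bond, C4-C1 drops to a double bond, and O7, N8, C9, C4 and C1 make up a new five-membered ring. Everything beyond that has to be asked of the energy surface.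

How high should the barrier be? The forecaster reasoned that this alkyne was not electron-poor and that the frontier-orbital gap would be moderate. It reasoned that the entropic cost of ordering two molecules into one cyclic arrangement would add to the free energy. The forecaster concluded that a free-energy barrier could be estimated from those two considerations.

How long should the two forming bonds be at the saddle point? The forecaster thought that C9-C4 would have the better orbital overlap and would be formed further along. It reasoned that O7-C1 would trail because it mistook the oxygen end for the less nucleophilic terminus, when in a nitrone the oxygen is the more nucleophilic one.

Where on the path should the saddle point lie? The forecaster judged that both distances would remain distant from their final single-bond values. It judged that the alkyne would bend only slightly and that the reaction would be strongly exergonic. It concluded that the transition state should come early.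

Before any height is weighed, the terms need stating: unless something else is named, an energy here is a free energy (low modes after Grimme, 1 atm) at ωB97M-V/def2-TZVP on geometries from B3LYP-D3(BJ)/def2-SVP in the gas phase and a barrier is counted from the separated molecules. What goes into the climb on the electronic side? The 13.2 kcal/mol of electronic energy to distort partner A, the 10.4 kcal/mol of electronic energy to distort partner B and the electronic interaction energy of -17.5 kcal/mol between them add up to the barrier of 6.1 kcal/mol in electronic energy above the separated molecules at B3LYP-D3(BJ)/def2-SVP in the gas phase. Between the partners, the electronic distortion energy of partner B at B3LYP-D3(BJ)/def2-SVP in the gas phase, 10.4 kcal/mol, is smaller than that of partner A, 13.2 kcal/mol.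

Does a continuum around the molecules alter that electronic climb? Going from the gas phase to the SMD (solvation model based on density) continuum model of toluene at B3LYP-D3(BJ)/def2-SVP, in electronic energy, raises the barrier, counted from the separated molecules, by 2.0 kcal/mol. Going from the gas phase to the SMD (solvation model based on density) continuum model of acetonitrile at B3LYP-D3(BJ)/def2-SVP, in electronic energy, raises the barrier, counted from the separated molecules, by 3.3 kcal/mol.

Does the choice of functional matter for the height? Keeping the structures of the saddle point and of the minima on both sides as B3LYP-D3(BJ)/def2-SVP gave them, the barrier in free energy (low modes after Grimme, 1 atm) above the separated molecules in the gas phase is 20.6 kcal/mol at B3LYP-D3(BJ)/def2-SVP, 25.4 kcal/mol at B3LYP-D3(BJ)/def2-TZVP, 19.2 kcal/mol at PBE0-D3(BJ)/def2-SVP, 27.8 kcal/mol at ωB97X-D/def2-TZVP and 25.4 kcal/mol at ωB97M-V/def2-TZVP. The blind forecast of 25.0 kcal/mol for the barrier in free energy (low modes after Grimme, 1 atm) above the separated molecules at ωB97M-V/def2-TZVP//B3LYP-D3(BJ)/def2-SVP in the gas phase was 0.4 kcal/mol too low, which counts as a hit.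

Does the path pause anywhere between the separated molecules and the product? The path runs in one stage.

Now the geometry of the saddle point. The optimised structure has C9-C4 at 2.15 Å at the transition state. The forecast of 2.20 Å for C9-C4 was 0.05 Å too long, which counts as a hit. At the oxygen end, the same structure has O7-C1 at 2.15 Å. The forecast of 2.35 Å for O7-C1 was 0.20 Å too long. For scale, the calculation has C9-C4 at 1.51 Å at the product end of the path and O7-C1 at 1.37 Å.

What has happened to the bonding by that point? By bond order is meant the Wiberg bond order in the IAO basis, by charge the IAO charge, at B3LYP-D3(BJ)/def2-SVP. The forming bonds show a C9-C4 bond order of 0.36 at the transition state and an O7-C1 bond order of 0.29. Among the bonds already present, the computed structure shows a C9-N8 bond order of 1.35, a C4-C1 bond order of 2.48 and an O7-N8 bond order of 1.24.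

How far along does that place the two new bonds? C9-C4 has covered 36% of the way to its product bond order. O7-C1 has covered 27% of the way to its product bond order. The two forming bonds have made 31% of their change in bond order on average. The blind forecast that the transition state would be early holds: the transition state is early.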